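In the reactant `C[C:5]#[N+:4][N-:6][C:7](C1CC1)=[C:1](C)[CH3:2]`, the nitrile carbon C5 carries a methyl group and is triply bonded to N4, which bears the formal positive charge. N4 is joined to N6, which bears the formal negative charge and sits on the vinyl carbon C7. C7 also carries a cyclopropyl group and is doubly bonded to C1. C1 carries two methyl groups, and the carbon of one of them, C2, holds the hydrogen H2.

The reaction as drawn is `C[C:5]#[N+:4][N-:6][C:7](C1CC1)=[C:1](C)[CH3:2]>>C/[CH:5]=[N:4]/[N:6]=[C:7](/C1CC1)[C:1](C)=[CH2:2]`.

The step drawn here, read from left to right, is a [1,6] shift of hydrogen from a methyl group, cis to the dipole on the far carbon of the vinyl group, to the nitrile carbon of an N-vinyl nitrile imine, giving an azine. This shift is one of two rival steps of this nitrile imine, and this calculation does not show it to beat the other, ring closure to a 4H-pyrazole.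

The drawing fixes the bookkeeping. H2-C5 forms and H2-C2 breaks. C2-C1 rises to a double bond, C7-N6 rises to a double bond, and C1-C7 drops to a single bond. N4-C5 is drawn triple in the reactant and double in the product.

The drawing leaves the energies open. How high is the saddle point that carries H2 from C2 to C5? What reaction energy belongs to the step? How much do these figures differ from level to level?

The saddle point and the minima on both sides were optimised at B3LYP-D3(BJ)/def2-SVP in gas phase, and every other level here is a single point on those structures. Unless something else is named, an energy here is an electronic energy at B3LYP-D3(BJ)/def2-SVP in the gas phase and a barrier is counted from the reactant at its lowest located minimum. The calculation gives a 21.2 kcal/mol barrier at B3LYP-D3(BJ)/def2-SVP in the gas phase, in electronic energy, above the reactant at its lowest located minimum. For the step as a whole, the same structures yield a -21.7 kcal/mol reaction energy at B3LYP-D3(BJ)/def2-SVP in the gas phase, in electronic energy, between the reactant and the product, each at its lowest located minimum.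

Now to B3LYP/6-31G(d). Here the computed values are a 21.5 kcal/mol barrier at B3LYP/6-31G(d)//B3LYP-D3(BJ)/def2-SVP in the gas phase, in electronic energy, above the reactant at its lowest located minimum and, for the step as a whole, a -24.8 kcal/mol reaction energy at B3LYP/6-31G(d)//B3LYP-D3(BJ)/def2-SVP in the gas phase, in electronic energy, between the reactant and the product, each at its lowest located minimum. Set against B3LYP-D3(BJ)/def2-SVP, B3LYP/6-31G(d)//B3LYP-D3(BJ)/def2-SVP moves the barrier, counted from the reactant at its lowest located minimum, by 0.3 kcal/mol: the two values count as about the same; both barriers are in electronic energy in the gas phase.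

The next two levels differ from each other in basis set alone. One of them, ωB97X-D/def2-SVP, comes to a 22.3 kcal/mol barrier at ωB97X-D/def2-SVP//B3LYP-D3(BJ)/def2-SVP in the gas phase, in electronic energy, above the reactant at its lowest located minimum. Its companion figure for the step is a -24.3 kcal/mol reaction energy at ωB97X-D/def2-SVP//B3LYP-D3(BJ)/def2-SVP in the gas phase, in electronic energy, between the reactant and the product, each at its lowest located minimum. Set against B3LYP-D3(BJ)/def2-SVP, ωB97X-D/def2-SVP//B3LYP-D3(BJ)/def2-SVP raises the barrier, counted from the reactant at its lowest located minimum, by 1.1 kcal/mol; both barriers are in electronic energy in the gas phase.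

With ωB97X-D/def2-TZVP, the calculation arrives at a 23.3 kcal/mol barrier at ωB97X-D/def2-TZVP//B3LYP-D3(BJ)/def2-SVP in the gas phase, in electronic energy, above the reactant at its lowest located minimum. The step itself comes out as a -26.1 kcal/mol reaction energy at ωB97X-D/def2-TZVP//B3LYP-D3(BJ)/def2-SVP in the gas phase, in electronic energy, between the reactant and the product, each at its lowest located minimum. Set against B3LYP-D3(BJ)/def2-SVP, ωB97X-D/def2-TZVP//B3LYP-D3(BJ)/def2-SVP raises the barrier, counted from the reactant at its lowest located minimum, by 2.1 kcal/mol; both barriers are in electronic energy in the gas phase.

There remains M06-2X/6-311+G(d,p). This single point yields a 24.1 kcal/mol barrier at M06-2X/6-311+G(d,p)//B3LYP-D3(BJ)/def2-SVP in the gas phase, in electronic energy, above the reactant at its lowest located minimum. For the step it yields a -27.8 kcal/mol reaction energy at M06-2X/6-311+G(d,p)//B3LYP-D3(BJ)/def2-SVP in the gas phase, in electronic energy, between the reactant and the product, each at its lowest located minimum. Set against B3LYP-D3(BJ)/def2-SVP, M06-2X/6-311+G(d,p)//B3LYP-D3(BJ)/def2-SVP raises the barrier, counted from the reactant at its lowest located minimum, by 2.9 kcal/mol; both barriers are in electronic energy in the gas phase.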